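`C[N:9]([C:2]#N)[C:1](O)=[O:5]`

Bonds to make and break: C2-O5 and N9-C2, both read off this drawing, `C[N:9]([C:2]#N)[C:1](O)=[O:5]>>C/[N:9]=[C:1](\O)[O:5][C:2]#N`. The class of this step gathers steps that start from one molecule, drawn from two public data sets and recomputed alike, in each of which, as here, a carbon-oxygen bond forms, a carbon-nitrogen bond breaks, a carbon-nitrogen single bond becomes a double bond and a carbon-oxygen double bond becomes a single bond. The sorting looks at the changing bonds and at which of them share an atom, at nothing beyond in the molecule; the members hold up to 10 non-hydrogen atoms.

The reactant is a carbamic acid with a methyl group and a cyano group on its nitrogen, N9. That nitrogen has three single bonds: to the methyl group, to C2 and to C1. C2 is the carbon of the cyano group, triple-bonded to its own nitrogen. C1 is the acid carbon, with a hydroxyl group on it and O5 as its carbonyl oxygen. O5 bears nothing else, and it is the atom that takes up C2. The cyano group passes from N9 to O5 within the one molecule: C2-O5 forms and N9-C2 breaks. In the same step N9-C1 rises to a double bond and C1-O5 drops to a single bond. At the saddle point the reacting atoms N9, C1, O5 and C2 form a ring of four atoms. The product is a cyanate ester: O5 now bridges C1 and the cyano group, and N9 is an imine nitrogen bearing the methyl group.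

Counted from the minimum at the reactant end of the path: electronic energies, gas phase, geometries from B3LYP-D3(BJ)/def2-SVP throughout. The barrier of this step: 64.0 kcal/mol at B3LYP-D3(BJ)/def2-SVP; 62.8 kcal/mol at ωB97M-V/def2-TZVP; the move, -1.2 kcal/mol. In its class, 122 steps computed alike, the same change comes to -1.3 kcal/mol in the median and to between -2.6 kcal/mol and +2.0 kcal/mol in eight of ten: this step lies inside that span. The class's median move, -1.3 kcal/mol, is smaller than the allowance, so it is the allowance that counts; what carries over to a next step computed alike is the barrier at B3LYP-D3(BJ)/def2-SVP plus the class's median, with an allowance of 3.3 kcal/mol, as an estimate of the barrier at ωB97M-V/def2-TZVP: eight of ten or more of the counted steps lay inside. This step itself: 64.0 kcal/mol at B3LYP-D3(BJ)/def2-SVP against 62.8 kcal/mol at ωB97M-V/def2-TZVP, 1.2 kcal/mol apart; with the median added 62.7 kcal/mol, 0.1 kcal/mol apart: within the allowance. This step belongs to the 122 steps counted.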